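A cyano group on one ring carbon and a methoxy-substituted phenyl group on its neighbour stand next to the reacting atoms in `COc1cccc([C:5]2=[C:6](C#N)[C:4](=[O:2])[C:7](=[O:3])[O:10]2)c1>>COc1cccc([C:5]([C:6](C#N)=[C:4]=[O:2])=[O:10])c1.[C-:7]#[O+:3]`. The step drawn here, read from left to right, is a loss of carbon monoxide from a furan-2,3-dione to an alpha-oxoketene. The reactant holds a five-membered ring, drawn in the sequence O10, C5, C6, C4, C7. C5 bears the phenyl group, whose methoxy group stands meta to C5, and C5 is bonded to the ring oxygen O10 and doubly bonded to C6. C6 bears the cyano group. C4 is a ketone carbon with its oxygen O2. C7, its direct neighbour, is the carbonyl carbon of a cyclic ester, with O3 as carbonyl oxygen and O10 as ester oxygen. Two bonds break, O10-C7 and C7-C4, and these are the two ring bonds at C7. C7 and O3 make up the carbon monoxide, drawn with a formal negative charge on C7 and a formal positive charge on O3, and C7-O3 rises to a triple bond. O10-C5 rises to a double bond, which gives a ketone carbonyl attached to the phenyl group. C6-C5 drops to a single bond. C4-C6 rises to a double bond. In the product, C4 carries two double bonds, to C6 and to O2, and is the ketene carbon. Every barrier here is an electronic energy at B3LYP-D3(BJ)/def2-SVP; every structure stays as optimised in the gas phase; a solvent model changes the energy alone; barriers are heights above the reactant at its lowest located minimum. The barrier of this step is 35.9 kcal/mol in a conductor-like polarizable continuum model of acetonitrile, 37.4 kcal/mol in the SMD (solvation model based on density) continuum model of acetonitrile, a shift of +1.5 kcal/mol with the change of model. Among the steps counted for the class, 368 in all, this change of model moves the barrier by +1.2 kcal/mol in the median; +0.9 kcal/mol to +1.5 kcal/mol covers eight of ten steps; this step, itself counted, lies at the upper edge of that span. Should a further step of the class come up, the estimate of the barrier in the SMD model of acetonitrile is the value in the conductor-like model of acetonitrile plus 1.2 kcal/mol; the margin that goes with the estimate is 0.3 kcal/mol (so far does the span reach from its median); the margin takes up the spread of the shift: how near a continuum model comes to a real solvent is another matter. For the step at hand, 35.9 kcal/mol plus 1.2 kcal/mol gives 37.1 kcal/mol; computed in the SMD model of acetonitrile, the barrier is 37.4 kcal/mol, so that 0.3 kcal/mol lies between the two, inside the margin; had nothing been added, 1.5 kcal/mol would lie between the two.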